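The structures as drawn: `CC1(C)CC(=O)C[C@]1(C)C1=CC=C(C(=O)OCC[C@](C)(CC(=O)O)[OH:1])CC1.CN(C)c1cc[n+:8]([C:7](C)=O)cc1.CC(=O)[O-:9]>>CC1(C)CC(=O)C[C@]1(C)C1=CC=C(C(=O)OCC[C@](C)(CC(=O)O)[O:1][C:7](C)=O)CC1.CC(=O)[OH:9].CN(C)c1cc[n:8]cc1`.

The change drawn is an acyl transfer from an acyl pyridinium ion to an alcohol, with a carboxylate taking the proton.

On the left, C7 is the carbonyl carbon of an acetyl group bonded to N8, the positively charged ring nitrogen of the dimethylaminopyridinium. O1 is the hydroxyl oxygen of the substrate and carries H1. The carbon bearing O1 also bears a methyl group and two chains. O9 is an oxygen of the acetate, which carries the negative charge. Between the two sides, O1-C7 forms and H1-O9 forms, while C7-N8 breaks and O1-H1 breaks.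

What height should the barrier have? The forecaster saw the structures, the changing bonds, the method and what was asked, and no number. The forecaster reasoned that in the gas phase the three partners should begin as a tight cluster. It reasoned that the barrier must be paid from this resting state. The forecaster thought that the dimethylamino group would strengthen the bond to the acyl carbon and temper its reactivity. The forecaster judged that the methyl group and two chains around O1 would raise the barrier compared with a primary alcohol. The forecaster argued that acetate would enhance the nucleophilicity of the hydroxyl group as the proton moves. It argued that the collapse of the ion pair to neutral products would lower the barrier too. The forecaster expected a cost from charges that must partly separate or reorganise. The forecaster inferred a figure for the barrier from this balance.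

What should the transition state look like? The forecaster pictured a single concerted transition state with C7 pyramidalised. The forecaster reasoned that pyridine should be a good leaving group from a near-tetrahedral carbon. It expected C7-N8 to be clearly stretched at that point. The forecaster expected the proton to have moved toward acetate. It reasoned that O1 could bond effectively to C7 only once it had gained alkoxide character. The forecaster argued that forming the new carbon-oxygen bond would pull the proton off. The forecaster concluded that O1-H1 should lie beyond the midpoint of the transfer.

Now to the calculation. The neural network potential OrbMol v2 supplied geometries and energies. The potential was built to copy ωB97M-V with def2-TZVPD. A small network trained on like steps at the potential's target DFT level corrected the electronic energies. The measure is gas-phase electronic energy, from the path's first minimum; at the reactant end the molecules lie together as a single complex.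

How high is the barrier? The calculation puts the step at an activation barrier of 15.0 kcal/mol. The blind guess of 14.0 kcal/mol for the barrier lies 1.0 kcal/mol under the calculated value. The step as a whole comes with a reaction energy of -15.9 kcal/mol, between the two end minima, the products staying together as one complex. A single conformer and arrangement of the partners was followed, and a lower one is not ruled out.

The Wiberg bond orders were computed with GFN2-xTB.

What do the forming bonds look like? Between O1 and the acetyl carbon the optimised structure shows an O1-C7 distance of 1.96 Å in the transition structure and a bond order of 0.33 for O1-C7. For comparison there stands O1-C7 at 1.36 Å at the path's product end. On the acetate side, the computed geometry has H1-O9 of length 1.20 Å at the saddle and a bond order of 0.43 for H1-O9. Beside these stands H1-O9 at 0.98 Å at the product end of the path.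

What of the bond to the pyridine ring? The calculation assigns it a bond order of 0.81 for C7-N8 in the transition structure. The optimised structures have a C7-N8 length of 1.47 Å in the path's first minimum and C7-N8 at 1.54 Å at the transition state. The guess of 2.00 Å for C7-N8 is 0.46 Å longer than the calculated value.

What remains is the bond that H1 gives up. Its computed strength is a bond order of 0.39 for O1-H1. The computed geometries show O1-H1 of length 0.99 Å at the path's reactant end and O1-H1 at 1.21 Å at the saddle point. The forecast of 1.25 Å for O1-H1 is 0.04 Å longer than the calculated value. Zero-point energy is missing from the electronic energies, and a hydrogen moves in this step. The path ends with the pyridine off the carbon, and a shallow adduct in between cannot be ruled out at the reference level.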